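The bonds to be made and broken carry their atom labels in the step as drawn: `COC(=O)[C:3]#[N+:9][N-:1]C.C[C:7]#[C:5]c1ccco1>>COC(=O)[c:3]1[n:9][n:1](C)[c:5](-c2ccco2)[c:7]1C`. As drawn, from left to right, this step is a 1,3-dipolar cycloaddition of a nitrile imine to an alkyne. Two bonds form, C3-C7 and N1-C5, and no bond breaks outright as drawn. On the left stands the nitrile imine `C[N-:1][N+:9]#[C:3]C(=O)OC`, built on a chain of three heavy atoms: C3 is joined by a triple bond to N9, and N9 by a single bond to N1. N9, the middle atom of the chain, carries the formal positive charge and bears no substituent; N1, at one end, carries the formal negative charge and bears a methyl group. C3, at the other end, bears a methyl ester group through its carbonyl carbon. Beside it stands the alkyne `C[C:7]#[C:5]c1ccco1`, whose two ends differ: C7 bears a methyl group, and C5 bears a furan ring, a five-membered ring with one oxygen, attached through the carbon next to that oxygen. On the right stands one molecule, `COC(=O)[c:3]1[n:9][n:1](C)[c:5](-c2ccco2)[c:7]1C`, a pyrazole without formal charges, and every atom of both reactants is found in it. Its five-membered ring runs through C3, N9, N1, C5 and C7, with the two nitrogens adjacent. Each new bond links one end of the chain to one end of the alkyne: the ester-bearing C3 is joined to the methyl-bearing C7, and the methyl-bearing N1 to the furan-bearing C5. C3-N9 and C7-C5, drawn triple on the left, are drawn as ring bonds on the right. The geometries come from B3LYP-D3(BJ)/def2-SVP and stay the same at both levels; the energies are electronic, in the gas phase; each reaction energy is taken between the separate, relaxed molecules of the two sides. This step's reaction energy is -109.5 kcal/mol at M06-2X/def2-TZVP and -113.6 kcal/mol at ωB97M-V/def2-TZVP: a shift of -4.1 kcal/mol. Within the class, over 384 counted steps, the median shift is -4.0 kcal/mol and eight of ten fall between -5.1 kcal/mol and -3.1 kcal/mol; this step is among those counted and lies inside that span. For a further step in this class, the class's rule gives that step's reaction energy at ωB97M-V/def2-TZVP as the one at M06-2X/def2-TZVP less 4.0 kcal/mol, usually to within 1.1 kcal/mol, that span's farthest reach from its median; the margin tells how well the one level can stand in for the other in this class, not how accurate either is. Worked on this step, -109.5 kcal/mol less 4.0 kcal/mol makes -113.5 kcal/mol; the value computed at ωB97M-V/def2-TZVP is -113.6 kcal/mol, a gap of 0.1 kcal/mol, inside the margin.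

How often such an estimate holds was counted on some computed cases of the class; for further cases it may hold less often.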